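Question: which bonds are made and broken in `O=[S@:6](C(F)F)[O:4][CH2:5][C:7]#[CH:9]>>O=[S@@:6](C(F)F)([CH:9]=[C:7]=[CH2:5])=[O:4]`?

The step drawn here, read from left to right, is a [2,3] rearrangement of a propargyl sulfinate to an allenyl sulfone.

Bond C9-S6 forms and bond C5-O4 breaks. In the reactant, S6 carries a doubly bonded oxygen, a difluoromethyl group and O4; O4 links S6 to the methylene carbon C5, and C5 is joined to C7, which is triple-bonded to C9, a terminal carbon bearing one hydrogen. C9-C7 drops to a double bond, C7-C5 rises to a double bond and O4-S6 rises to a double bond. In the product, S6 carries two doubly bonded oxygens, one of them O4, along with the difluoromethyl group and C9; C5 is the methylene end of the chain C9, C7, C5. At the saddle point S6, O4, C5, C7 and C9 form a ring of five atoms.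

The structures are the gas-phase ones throughout, and a solvent model is laid on them in single-point calculations; one level serves throughout, B3LYP-D3(BJ)/def2-SVP, and the energies are electronic; barriers are heights above the reactant at its lowest located minimum. This step's barrier stands at 36.7 kcal/mol in the gas phase and at 35.4 kcal/mol in a conductor-like polarizable continuum model of toluene: the change of medium shifts the barrier by -1.3 kcal/mol. Among the steps counted for the class, 79 in all, the shift of the barrier has -1.0 kcal/mol as its median and -1.6 kcal/mol to -0.7 kcal/mol as the span of eight in ten; this step, itself counted, lies within that span. If a further step of this class is in question, its barrier in the gas phase less 1.0 kcal/mol stands for the one in the conductor-like model of toluene; the margin on that is 0.6 kcal/mol, the farthest that the span runs from its median; the margin is as wide as the shift scatters in the class and says nothing of a model's accuracy; with 0.6 kcal/mol of margin on 1.0 kcal/mol, eight cases of ten share the sign of the shift, while its size runs from -1.6 kcal/mol to -0.7 kcal/mol. For the step at hand, 36.7 kcal/mol less 1.0 kcal/mol gives 35.7 kcal/mol; the barrier computed in the conductor-like model of toluene is 35.4 kcal/mol; the gap, 0.3 kcal/mol, lies inside the margin; with nothing taken off the gap would be 1.3 kcal/mol. A basis as small as def2-SVP describes oxidised sulfur poorly. This step's gas-phase barrier is better taken from ωB97M-V/def2-TZVP, which on the same geometries gives 31.5 kcal/mol.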